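`CO[B:2](OC)[CH2:1][C:4](c1ccco1)=[O:5]`

Straight from the drawing, two methoxy groups sit on B2 and a furan ring sits on C4: `CO[B:2](OC)[CH2:1][C:4](c1ccco1)=[O:5]>>CO[B:2](OC)[O:5][C:4](c1ccco1)=[CH2:1]`. The step drawn here, read from left to right, is a 1,3-shift of boron from carbon to oxygen in an alpha-boryl ketone. The left-hand molecule is a ketone: C4 is the carbonyl carbon, double-bonded to O5, and its other two partners are the furan ring and the methylene carbon C1. C1 is also bonded to B2, which has one carbon and two oxygens around it. The furan is a five-membered ring with one oxygen. Its carbon bonded to C4 stands next to that ring oxygen. The right-hand molecule is an enol borate, with B2 bonded to three oxygens: the two of the methoxy groups and O5. O5 links B2 to C4, and C1 is now a terminal methylene carbon. On the product side, B2-O5 is the new bond and B2-C1 is gone. C1-C4 rises to a double bond. C4-O5 drops to a single bond. The energies are electronic, in the gas phase; one set of geometries, optimised at B3LYP-D3(BJ)/def2-SVP, serves both levels; a reaction energy is the difference between the reactant and the product, each at its lowest located minimum. This step's reaction energy reads -14.4 kcal/mol at M06-2X/def2-TZVP and -10.1 kcal/mol at ωB97M-V/def2-TZVP; the shift is +4.3 kcal/mol. In this class, with 88 steps counted, the median shift is +3.2 kcal/mol, with eight of ten between +2.5 kcal/mol and +3.7 kcal/mol; among those counted, this step lies over that span. As to a further step of the class, its reaction energy at M06-2X/def2-TZVP plus 3.2 kcal/mol stands for the one at ωB97M-V/def2-TZVP, give or take 0.7 kcal/mol, that span's farthest reach from its median; such a margin covers the move from one level to the other and says nothing of the error left at the second. Applied to this step, the rule turns -14.4 kcal/mol into -11.2 kcal/mol (plus 3.2 kcal/mol), against -10.1 kcal/mol at ωB97M-V/def2-TZVP, 1.1 kcal/mol away, outside the margin; if the 3.2 kcal/mol is left out, the gap comes to 4.3 kcal/mol.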